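A: We start at the reactant end of the path, at the minimum, with the reaction as drawn: `COc1ccc([C@:2]2(C)[CH:3]=[CH:5][O:6]2)cc1>>COc1ccc(/[C:2](C)=[CH:3]/[CH:5]=[O:6])cc1`.

B: Read the left side for me. What kind of ring is that?

A: The left side holds a four-membered ring with one oxygen in it. Its members are C2, C3, C5 and O6.

B: And what hangs on the ring?

A: C2 bears a methyl group and a para-methoxyphenyl group, and it is bonded to C3 and to O6. C3 and C5 each carry one hydrogen and are joined by a double bond. C5 is bonded to O6, and O6 is bonded to C2.

B: Now the right side.

A: The ring is gone and an open chain stands in its place. C2 still bears the methyl group and the aryl group, and a double bond joins it to C3. C5 has become an aldehyde carbon, with O6 as its carbonyl oxygen.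

B: Then count the neighbours. What differs from left to right?

A: C2 has four neighbours on the left and three on the right. O6 has two on the left and one on the right. C3 and C5 keep the same number on both sides, and the atoms of the molecule are the same.

B: Name the bonds, then.

A: O6-C2 breaks. O6-C5 rises to a double bond. C3-C2 rises to a double bond. C5-C3 drops to a single bond.

A: The step drawn here, read from left to right, is a four-electron ring opening of a 2H-oxete.

B: That leaves the open questions. Where on the path does the transition state lie, how high does it stand, and does the path run through one stage or several? And how do the two ends of the path compare?

A: Let us fix the terms for the numbers. Unless something else is named, an energy here is an electronic energy at B3LYP-D3(BJ)/def2-SVP in the gas phase, and a barrier is counted from the minimum at the reactant end of the path. Charges are IAO charges and bond orders are Wiberg bond orders in the IAO basis.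

B: The bond to watch is O6-C2, the one that breaks. Give me a point near the reactant side of the stretch in which the bonds change.

A: In the calculation, at 5% of the stretch of the path in which the bonds change the electronic energy at B3LYP-D3(BJ)/def2-SVP in the gas phase is 3.8 kcal/mol above the minimum at the reactant end of the path, with O6-C2 at 1.56 Å (bond order 0.83).

B: Stay with that bond. Where on the stretch has it come midway?

A: O6-C2 is half changed at 60% of the stretch of the path in which the bonds change.

B: Now the top of the climb. Where does the transition state stand on the stretch?

A: The transition state lies at 66% of that stretch. Judged by how far the bond changes have come, the transition state is central.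

B: And the shape of the path, and the height of that top?

A: The path runs in one stage. The climb comes out as a barrier in electronic energy above the minimum at the reactant end of the path at B3LYP-D3(BJ)/def2-SVP in the gas phase that comes to 16.8 kcal/mol. Beside it stands a barrier in electronic energy above the minimum at the reactant end of the path at ωB97M-V/def2-TZVP//B3LYP-D3(BJ)/def2-SVP in the gas phase that comes to 21.3 kcal/mol.

B: Back to O6-C2 once more, toward the close of the stretch. What is left of it there?

A: Along the computed path, at 96% of the stretch of the path in which the bonds change the electronic energy at B3LYP-D3(BJ)/def2-SVP in the gas phase is 10.5 kcal/mol above the minimum at the reactant end of the path, with O6-C2 at 2.30 Å (bond order 0.14). The point at 96% of that stretch is not the path's end: its energy stands 41.1 kcal/mol above the minimum at the product end of the path. The step has a reaction energy of -30.6 kcal/mol in electronic energy between the minima at the two ends of the path at B3LYP-D3(BJ)/def2-SVP in the gas phase.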